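How much does the barrier of this step depend on the level of theory?

Let us start with the ring of atoms in which the bonds change, and with the reaction as drawn: `[CH2:1]=[S+:4][O-:7].c1cc(C[C:3]#[CH:6])co1>>c1cc(C[C:3]2=[CH:6][O:7][S:4][CH2:1]2)co1`. At the saddle point the reacting atoms C1, S4, O7, C6 and C3 form a ring of five atoms.

Now read the two molecules from the drawing. In `[CH2:1]=[S+:4][O-:7]`, C1 is a methylene end doubly bonded to S4, which bears a positive charge, and S4 carries O7, which bears a negative charge. In `[CH:6]#[C:3]Cc1ccoc1`, C3 and C6 share a triple bond. C6 is the terminal carbon with its hydrogen, and C3 carries the methylene link to the oxygen-containing ring. Two new bonds form, C1-C3 and O7-C6. C1-S4 drops to a single bond, and C3-C6 stands as a double bond in the product. As drawn, from left to right, this step is a 1,3-dipolar cycloaddition of a sulfine (a thiocarbonyl oxide) to an alkyne.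

Now to your question. The saddle point and the minima on both sides were optimised at B3LYP-D3(BJ)/def2-SVP, and every other level is a single point on those geometries. What does each of the other levels do to the barrier, and in which direction? And what does the barrier come to at each one?

What follows is electronic energy at B3LYP-D3(BJ)/def2-SVP in the gas phase, with each barrier counted from the separated molecules, wherever nothing else is named.

Begin with the levels that keep the functional of the reference and take another basis set. Here is the first of them: with B3LYP-D3(BJ)/def2-SVP as the reference, B3LYP-D3(BJ)/6-31G(d)//B3LYP-D3(BJ)/def2-SVP moves the barrier, counted from the separated molecules, by no more than 0.3 kcal/mol, in electronic energy in the gas phase: the two values count as about the same. Now the second: with B3LYP-D3(BJ)/def2-SVP as the reference, B3LYP-D3(BJ)/def2-TZVP//B3LYP-D3(BJ)/def2-SVP gives a barrier, counted from the separated molecules, that is 7.5 kcal/mol higher, in electronic energy in the gas phase.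

Two levels with other functionals remain. The first of them uses the basis set from the opening comparison: with B3LYP-D3(BJ)/def2-SVP as the reference, M06-2X/6-31G(d)//B3LYP-D3(BJ)/def2-SVP gives a barrier, counted from the separated molecules, that is 3.4 kcal/mol higher, in electronic energy in the gas phase. The second keeps the basis set of the reference: with B3LYP-D3(BJ)/def2-SVP as the reference, ωB97X-D/def2-SVP//B3LYP-D3(BJ)/def2-SVP gives a barrier, counted from the separated molecules, that is 4.9 kcal/mol higher, in electronic energy in the gas phase.

How high, then, is the barrier itself at each level? In the same order of levels, with the reference at the head, the barrier in electronic energy above the separated molecules in the gas phase, always with the saddle point and the minima on both sides as optimised at B3LYP-D3(BJ)/def2-SVP, comes to 11.7 kcal/mol at B3LYP-D3(BJ)/def2-SVP, 11.4 kcal/mol at B3LYP-D3(BJ)/6-31G(d), 19.2 kcal/mol at B3LYP-D3(BJ)/def2-TZVP, 15.1 kcal/mol at M06-2X/6-31G(d) and 16.6 kcal/mol at ωB97X-D/def2-SVP.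

And where does the product `C1=C(Cc2ccoc2)CSO1` lie against the two molecules it comes from? The reference level assigns the step a reaction energy of -66.5 kcal/mol at B3LYP-D3(BJ)/def2-SVP in the gas phase, in electronic energy, between the separate, relaxed molecules of the two sides. Then comes a reaction energy of -66.1 kcal/mol at B3LYP-D3(BJ)/6-31G(d)//B3LYP-D3(BJ)/def2-SVP in the gas phase, in electronic energy, between the separate, relaxed molecules of the two sides. Next stands a reaction energy of -47.7 kcal/mol at B3LYP-D3(BJ)/def2-TZVP//B3LYP-D3(BJ)/def2-SVP in the gas phase, in electronic energy, between the separate, relaxed molecules of the two sides. The levels with the other functionals give a reaction energy of -70.4 kcal/mol at M06-2X/6-31G(d)//B3LYP-D3(BJ)/def2-SVP in the gas phase, in electronic energy, between the separate, relaxed molecules of the two sides, and a reaction energy of -70.6 kcal/mol at ωB97X-D/def2-SVP//B3LYP-D3(BJ)/def2-SVP in the gas phase, in electronic energy, between the separate, relaxed molecules of the two sides.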